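`C[N+:7](C)(C)[N-:6][C:4](=[O:2])[CH2:5]c1cccnc1`

The acyl carbon C4 carries the carbonyl oxygen O2, the methylene carbon C5 and the nitrogen N6. N6 bears a formal negative charge and is bonded to N7, which bears a formal positive charge and three methyl groups. C5 links C4 to a pyridine ring, attached through a ring carbon that is separated from the ring nitrogen by one further ring carbon. The reaction as drawn is `C[N+:7](C)(C)[N-:6][C:4](=[O:2])[CH2:5]c1cccnc1>>C[N:7](C)C.c1cncc([CH2:5][N:6]=[C:4]=[O:2])c1`. The step drawn here, read from left to right, is a Curtius-type rearrangement of an N-acyl aminimide, the carbon group passing from the acyl carbon to nitrogen as the tertiary amine leaves. The reactant `C[N+:7](C)(C)[N-:6][C:4](=[O:2])[CH2:5]c1cccnc1` has opposite formal charges on two adjacent nitrogens and is neutral overall. One product is trimethylamine, `C[N:7](C)C`, with N7 now uncharged. The other product is the isocyanate `[O:2]=[C:4]=[N:6][CH2:5]c1cccnc1`, which carries no formal charge. On the product side, C5-N6 is a new bond, and C5 is joined to N6 and to the ring carbon. C5-C4 breaks, and N6-N7 breaks as well. C4-N6 rises to a double bond, and C4 has only two neighbours, N6 and O2. The atoms C5, N6, C4 and O2 form an open chain that ends at oxygen. All energies are electronic energies in the gas phase; the two levels differ in how the energy is computed, not in the structures: the geometries are those of B3LYP-D3(BJ)/def2-SVP; each reaction energy is taken between the separate, relaxed molecules of the two sides. For this step the calculation gives a reaction energy of -12.4 kcal/mol at M06-2X/def2-TZVP and of -11.3 kcal/mol at ωB97M-V/def2-TZVP: a shift of +1.1 kcal/mol. In this class, with 33 steps counted, the median shift is +1.1 kcal/mol and eight of ten fall between +0.7 kcal/mol and +1.3 kcal/mol; this step is among those counted and lies inside that span. For a further step in this class, the reaction energy at ωB97M-V/def2-TZVP is estimated as the one at M06-2X/def2-TZVP plus 1.1 kcal/mol, allowing 0.4 kcal/mol (how far that span reaches from its median); it is the shift's spread that the margin measures: how near either level comes to the true value is another matter. Worked on this step, -12.4 kcal/mol plus 1.1 kcal/mol makes -11.3 kcal/mol: the value at ωB97M-V/def2-TZVP, to the tenth; if the 1.1 kcal/mol is left out, the gap comes to 1.1 kcal/mol.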